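The step under discussion is `C/[CH:5]=[CH:10]\C.FC(F)(F)[C:9](=[O:8])[O:4][OH:2]>>C[C@@H:5]1[C@H:10](C)[O:2]1.FC(F)(F)[C:9]([OH:8])=[O:4]`. On the left, C5 and C10 are the two carbons of a double bond, and each of them carries one methyl group and one hydrogen. In the partner, `[O:8]=[C:9]([O:4][OH:2])C(F)(F)F`, a trifluoromethyl group stands on the carbonyl carbon C9. That carbon bears O8 as its double-bonded oxygen and O4 as its single-bonded one; O4 is joined to O2, and O2 carries H2.

The step drawn here, read from left to right, is an epoxidation of an alkene by a peracid (the Prilezhaev reaction).

Reading across the arrow, O2 ends up bonded to both alkene carbons. The bonds C5-O2 and C10-O2 form, and H2-O8 forms too, while O2-O4 breaks and O2-H2 breaks. C5-C10 drops to a single bond. On the other molecule, C9-O8 drops to a single bond and O4-C9 rises to a double bond. The product on the right holds a three-membered ring of two carbons and one oxygen.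

The drawings stop there. How high does the saddle point of this change stand? How far does that number move when the method changes on fixed geometries? What happens to it once a continuum surrounds the molecules?

As a convention, what follows is electronic energy at ωB97M-V/def2-TZVP on geometries from B3LYP-D3(BJ)/def2-SVP in the gas phase, with each barrier counted from the separated molecules, wherever nothing else is named. On that basis the step has a barrier of 14.6 kcal/mol above the separated molecules, in electronic energy at ωB97M-V/def2-TZVP//B3LYP-D3(BJ)/def2-SVP in the gas phase.

Now keep the structures and change the method. On the geometries optimised at B3LYP-D3(BJ)/def2-SVP, the saddle point's and those of the minima on both sides, the barrier in electronic energy above the separated molecules in the gas phase comes to 4.5 kcal/mol at B3LYP-D3(BJ)/def2-SVP, 2.5 kcal/mol at B3LYP-D3(BJ)/6-31G(d), 13.8 kcal/mol at ωB97X-D/def2-SVP, 14.5 kcal/mol at ωB97X-D/def2-TZVP and 14.6 kcal/mol at ωB97M-V/def2-TZVP.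

Each of these values can also be read against the method that produced the geometries. With B3LYP-D3(BJ)/def2-SVP as the reference, B3LYP-D3(BJ)/6-31G(d)//B3LYP-D3(BJ)/def2-SVP gives a barrier, counted from the separated molecules, that is 2.0 kcal/mol lower, in electronic energy in the gas phase. Among the remaining methods, with B3LYP-D3(BJ)/def2-SVP as the reference, ωB97X-D/def2-SVP//B3LYP-D3(BJ)/def2-SVP gives a barrier, counted from the separated molecules, that is 9.3 kcal/mol higher, in electronic energy in the gas phase. Likewise, with B3LYP-D3(BJ)/def2-SVP as the reference, ωB97X-D/def2-TZVP//B3LYP-D3(BJ)/def2-SVP gives a barrier, counted from the separated molecules, that is 10.0 kcal/mol higher, in electronic energy in the gas phase.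

The surroundings come last, with two continuum models for each of two solvents. For the polar pair of calculations, the barrier, counted from the separated molecules, falls by 2.4 kcal/mol on the way from the gas phase into a conductor-like polarizable continuum model of acetonitrile, at B3LYP-D3(BJ)/def2-SVP, in electronic energy, and the barrier, counted from the separated molecules, falls by 2.4 kcal/mol on the way from the gas phase into the SMD (solvation model based on density) continuum model of acetonitrile, at B3LYP-D3(BJ)/def2-SVP, in electronic energy. For the other pair, the barrier, counted from the separated molecules, falls by 1.2 kcal/mol on the way from the gas phase into a conductor-like polarizable continuum model of toluene, at B3LYP-D3(BJ)/def2-SVP, in electronic energy, and the barrier, counted from the separated molecules, falls by 1.1 kcal/mol on the way from the gas phase into the SMD (solvation model based on density) continuum model of toluene, at B3LYP-D3(BJ)/def2-SVP, in electronic energy.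

The step ends with a reaction energy that comes to -61.9 kcal/mol between the minima at the two ends of the path, in electronic energy at ωB97M-V/def2-TZVP//B3LYP-D3(BJ)/def2-SVP in the gas phase. The same path has a reaction energy that comes to -62.0 kcal/mol between the minima at the two ends of the path, in electronic energy at B3LYP-D3(BJ)/def2-SVP in the gas phase.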